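What the forecaster could see in this case was the drawn reaction, with its named atoms and the bonds that change. What it could not see was any energy, length or charge from the calculation, so all it could offer on the height and shape of the step had to come from the drawing. The step as drawn is `C[S@+:3]([CH2-:9])[CH2:7][CH2:1]c1ccccc1F>>C[S:3][CH3:9].Fc1ccccc1[CH:1]=[CH2:7]`. On the left stands a single species. S3 carries a positive formal charge and bears a methyl group, the negatively charged methylene C9 and the carbon C7. C7 is joined to C1, and C1 bears H1 and a phenyl ring with fluorine in the ortho position. On the right stand two species: a sulfide, in which S3 holds the methyl group and C9, and an alkene built from C1 and C7. Reading across, H1-C9 forms, H1-C1 and C7-S3 break, and C1-C7 rises to a double bond.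

The step drawn here, read from left to right, is an alpha',beta elimination of a free sulfonium ylide over five centres, the ylide carbon taking the beta hydrogen, giving an alkene and a sulfide.

The forecaster pictured C9 as an internal base that would pull H1 off C1 during the cleavage of C7-S3. It thought that the ylide should be a strong carbon base and a reactant of high energy. It reasoned that the aryl group on C1 should help the developing double bond. The forecaster argued that the fluorine should slightly acidify H1 and that the sulfonium should be a good leaving group. The forecaster assumed that a step within one molecule should pay little entropic cost. The forecaster inferred its figure for the barrier from these points. For the geometry, the forecaster expected H1 to stand between C1 and C9 and C7-S3 to be stretched beyond its normal length. It concluded that the two coordinates should be equally advanced and that the transition state should be central.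

The height of the step is the first matter to settle. Unless something else is named, an energy here is a free energy (harmonic, 1 atm) at M06-2X/def2-TZVP on geometries from B3LYP-D3(BJ)/def2-SVP in the gas phase, and a barrier is counted from the minimum at the reactant end of the path. For this step the calculation gives a barrier in free energy (harmonic, 1 atm) above the minimum at the reactant end of the path at M06-2X/def2-TZVP//B3LYP-D3(BJ)/def2-SVP in the gas phase that comes to 13.3 kcal/mol. The blind forecast of 22.0 kcal/mol for the barrier in free energy (harmonic, 1 atm) above the minimum at the reactant end of the path at M06-2X/def2-TZVP//B3LYP-D3(BJ)/def2-SVP in the gas phase came out 8.7 kcal/mol too high. Between its two ends the step comes to a reaction energy of -37.9 kcal/mol in free energy (harmonic, 1 atm) between the minima at the two ends of the path at M06-2X/def2-TZVP//B3LYP-D3(BJ)/def2-SVP in the gas phase, and the path has a single stage.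

The geometry of the saddle point can now be taken bond by bond. The new bond to the ylide carbon comes out with an H1-C9 distance of 1.10 Å at the product end of the path, set beside an H1-C9 distance of 1.65 Å at the transition state. The forecast of 1.45 Å for H1-C9 came out 0.20 Å too short. On the carbon that gives up the hydrogen, the optimised structures have an H1-C1 distance of 1.11 Å at the reactant end of the path and an H1-C1 distance of 1.25 Å at the transition state. The sulfur side opens with a C7-S3 distance of 1.91 Å at the reactant end of the path and stands at a C7-S3 distance of 2.23 Å at the transition state. The forecast of 2.35 Å for C7-S3 came out 0.12 Å too long, which counts as a hit.

The motion across the saddle point comes with a single imaginary frequency of 584i cm-1. Of the stretching of the three forming and breaking bonds in the imaginary mode, H1-C9 makes up 68%, and of the stretching of the three forming and breaking bonds in the imaginary mode, H1-C1 makes up 29%.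

How far each bond has come is the question that remains. Charges are IAO charges and bond orders are Wiberg bond orders in the IAO basis, at B3LYP-D3(BJ)/def2-SVP. The sulfur atom carries S3 with a charge of 0.73 e at the reactant end of the path and S3 with a charge of 0.51 e at the transition state. The ylide carbon carries C9 with a charge of -0.81 e at the reactant end of the path and C9 with a charge of -0.65 e at the transition state. In the bonds themselves, the saddle point has H1-C9 with a bond order of 0.30, H1-C1 with a bond order of 0.63 and C7-S3 with a bond order of 0.50. The link between the two alkene carbons has C1-C7 with a bond order of 1.21. H1-C9 stands at 30% of its change in bond order, and H1-C1 stands at 31% of its change in bond order. H1-C1 and H1-C9 are about equally far along at the transition state, and along the path H1-C1 and H1-C9 change together. On the sulfur side, C7-S3 stands at 35% of its change in bond order at the transition state. Over the whole set, the three forming and breaking bonds have made 32% of their change in bond order on average. The blind forecast that the transition state would be central does not hold: this is an early transition state.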